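Two bonds are at stake in `C(C[CH2:4][Br:6])C[N:7]1Cc2cc3CCC(=O)n4c3c(c2CC1)c1c4c(ccc1)O>>c12c3c4cccc(c4n2C(CCc1cc1c3CC[N+:7]2(C1)CCC[CH2:4]2)=O)O.[Br-:6]`: N7-C4 forms and C4-Br6 breaks. As drawn, the step is a displacement of bromide by an amine of the same chain, which closes a ring. What sits on the reacting atoms? N7 carries three carbon substituents, and one of them is the chain of four carbons whose terminal carbon is C4. C4 is a methylene group bearing Br6. In the product N7 has four carbon neighbours and a formal positive charge, and Br6 stands apart as bromide with a formal negative charge. The new ring holds one nitrogen and four carbons: five members.

A sceptic wants yardsticks first: how long is each bond where it exists in full? The computed structures have a C4-Br6 separation of 1.95 Å at the path's start, and an N7-C4 distance of 1.51 Å at the product end of the path. What does the saddle point look like, with both bonds in play? The optimised structure has N7-C4 measuring 1.98 Å and C4-Br6 at 2.52 Å at the saddle point. Does a length tell how much bonding a contact carries? A separate measure is needed. For that, the bond orders are of Wiberg's kind, from GFN2-xTB. How much bonding does each contact carry at the transition state? The calculation assigns N7-C4 with a bond order of 0.37 at the saddle, beside C4-Br6 with a bond order of 0.52.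

Only now comes the energy. For the energies, the zero is the starting minimum, in gas-phase free energy (298 K, 1 atm, Grimme's treatment of low modes), except where stated. Both geometries and energies are those of a neural network potential named OrbMol v2. What is the barrier? The step faces a barrier of 26.7 kcal/mol. Where does the step finish? The calculation arrives at a reaction energy that comes to 1.7 kcal/mol between the two end minima, with the products together as an ion pair. The path began from a single initial conformer. The potential stands in for ωB97M-V with def2-TZVPD. The reaction energy is uphill only because nothing solvates the ions in the gas phase: in a polar solvent such a ring closure runs downhill, to the ammonium salt.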